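Which bonds change in the step `COC(=O)[c:1]1[n:9][n:6][n:2](-c2cccc(F)c2)[n:4]1>>COC(=O)[C:1]#[N+:4][N-:2]c1cccc(F)c1.[N:9]#[N:6]`, and what stands at the reacting atoms? The step drawn here, read from left to right, is a loss of dinitrogen from a 2-substituted tetrazole to a nitrile imine.

C1-N9 and N2-N6 are the two bonds that break. C1-N4 and N6-N9 join atoms that are already neighbours in the reactant, and each is drawn as a triple bond on the product side. The reactant is a tetrazole, a five-membered ring of one carbon and four nitrogens. Its atoms run C1, N9, N6, N2, N4 and back to C1. Cutting C1-N9 and N2-N6 takes the adjacent pair N9 and N6 out of that ring as dinitrogen, a molecule of two atoms and one triple bond. The other product is the nitrile imine, an open chain of C1, N4 and N2. C1 carries a methyl ester: its carbonyl carbon is bonded directly to C1, and a methoxy group completes the ester. N2 carries a phenyl ring with fluorine at a meta position, and this ring is bonded to N2 through carbon. N9, N6 and N4 carry no substituent in the reactant. The reactant is drawn without formal charges, whereas the nitrile imine has a formal positive charge on N4 and a formal negative charge on N2.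

The level is B3LYP-D3(BJ)/def2-SVP throughout, and the kind of energy is electronic; each barrier stands above the reactant at its lowest located minimum; the structures are the gas-phase ones throughout, and a solvent model is laid on them in single-point calculations. This step has a barrier of 38.1 kcal/mol in a conductor-like polarizable continuum model of acetonitrile and one of 39.2 kcal/mol in the SMD (solvation model based on density) continuum model of acetonitrile, a shift of +1.1 kcal/mol with the change of model. In the class as counted, 274 steps, the median shift of the barrier is +1.1 kcal/mol; eight of ten lie between +0.7 kcal/mol and +1.3 kcal/mol; this step is one of the counted; it lies within that span. Should a further step of the class come up, the barrier in the conductor-like model of acetonitrile plus 1.1 kcal/mol serves as the estimate of the one in the SMD model of acetonitrile, the margin being 0.4 kcal/mol, the span's greatest distance from the median; the margin is as wide as the shift scatters in the class and says nothing of a model's accuracy. For the step at hand, 38.1 kcal/mol plus 1.1 kcal/mol gives 39.2 kcal/mol, the very value computed in the SMD model of acetonitrile, to the tenth; had nothing been added, 1.1 kcal/mol would lie between the two.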